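`O=[c:1]1[o:8][n:6][c:4]([CH2:3]c2ccoc2)[o:7]1`

Notes to self. On the ring carbon C4 sits a methylene group, C3, and C3 carries a furan ring, joined through a furan carbon that has no bond to the furan oxygen; the other ring carbon, C1, bears an exocyclic carbonyl oxygen and no further substituent. The reaction as drawn: `O=[c:1]1[o:8][n:6][c:4]([CH2:3]c2ccoc2)[o:7]1>>O=[C:1]=[O:8].c1cc([CH2:3][N:6]=[C:4]=[O:7])co1`. The starting molecule is a five-membered ring of C1, O8, N6, C4 and O7: N6 is double-bonded to C4 and single-bonded to O8, and O7 links C4 to C1. N6 and C3 have no bond between them. N6-O8 breaks and C1-O7 breaks, which opens the ring and splits the molecule in two. C1 leaves with O8 and the carbonyl oxygen as carbon dioxide, and O8-C1 rises to a double bond. The methylene changes its partner: C3-C4 breaks and C3-N6 forms, moving C3 from carbon to nitrogen. The other product is an isocyanate: N6 now bears C3 and keeps its double bond to C4, and C4-O7 rises to a double bond.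

49 reactions that we have computed ourselves make up a card (a summary in numbers, counted over reactions of one class) of this reaction's class: each is, as drawn, a loss of carbon dioxide from a dioxazolone to an isocyanate (the Lossen type); all of them start from a 1,4,2-dioxazol-5-one whose position 3 is bound to a CH2 group. At ωB97M-V/def2-TZVP//B3LYP-D3(BJ)/def2-SVP in the gas phase, all energies are electronic; a barrier counts from the minimum at the reactant end of the path. Eight of ten barriers of the card lie between 41.4 kcal/mol and 42.7 kcal/mol; the median is 41.9 kcal/mol. As an estimate for a member left out, the median of the others has a mean absolute error of 0.4 kcal/mol; for 100% of the members it lies within two kcal/mol. This reaction's own estimate, made without it, is 41.9 kcal/mol. This reaction's calculated barrier is 41.1 kcal/mol. Of the card's barriers eight in ten fill a range, and this one lies under its lower end. Estimate and calculation lie 0.8 kcal/mol apart, the estimate too high; on the mean the card errs by 0.4 kcal/mol, so this miss is the larger. At the saddle point, C3-N6 measures 2.20 Å to 2.24 Å in eight of ten of the card's reactions, 2.21 Å by the card's estimate and 2.23 Å in the calculation; C3-C4 measures 1.56 Å to 1.58 Å in eight of ten of the card's reactions, 1.57 Å by the card's estimate and 1.58 Å in the calculation; N6-O8 measures 1.91 Å to 1.94 Å in eight of ten of the card's reactions, 1.93 Å by the card's estimate and 1.93 Å in the calculation; C1-O7 measures 2.15 Å to 2.24 Å in eight of ten of the card's reactions, 2.19 Å by the card's estimate and 2.15 Å in the calculation.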